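In `[CH:8]#[N+:6][CH2-:5].CS[C:7](C)=[CH2:3]>>CS[C@@:7]1(C)[CH:8]=[N:6][CH2:5][CH2:3]1`, which bonds have to be made, and which have to give way?

The bonds to be made are C8-C7 and C5-C3, and C7-C3 drops to a single bond. As drawn, from left to right, this step is a 1,3-dipolar cycloaddition of a nitrile ylide to an alkene.

Take the left-hand molecule atom by atom. Its three heavy atoms form a chain. C8 is a carbon carrying one hydrogen, joined by a triple bond to N6. N6 bears the formal positive charge and has a single bond to C5. C5 is a methylene end, with two hydrogens and the formal negative charge. The two outer atoms of the chain, C8 and C5, are the ones that take on new partners, and N6 in the middle takes on none.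

The right-hand molecule is an alkene with two different ends. C3 is a methylene end with two hydrogens. C7 bears two substituents: a methyl group, and a sulfur atom that carries a methyl group of its own. Both substituents stay on C7, and the sulfur atom takes part in none of the bond changes. The labels give the pairing: the hydrogen-bearing C8 bonds to the substituted C7, and the methylene end C5 bonds to the methylene end C3.

The new bonds close a five-membered ring of C7, C8, N6, C5 and C3, and the formal charges are gone. The triple bond between C8 and N6 appears there as a double bond, with its hydrogen still on C8. C7 now bears four different groups and is drawn with a defined configuration.

On geometries from B3LYP-D3(BJ)/def2-SVP throughout: electronic energies in the gas phase, with barriers from the separated molecules. This step's barrier is 8.6 kcal/mol at M06-2X/def2-TZVP and 8.0 kcal/mol at ωB97M-V/def2-TZVP: it moves by -0.6 kcal/mol. Over 104 steps of the class, computed alike, that change has a median of -0.2 kcal/mol; its middle eight tenths run from -0.5 kcal/mol to +0.1 kcal/mol: this step lies under the lower end of that span. The class's median move, -0.2 kcal/mol, is small: what counts on a next step of this class computed alike is the allowance: the barrier at M06-2X/def2-TZVP with the median added came within 0.3 kcal/mol of the barrier at ωB97M-V/def2-TZVP in eight of ten or more of these steps. On this step itself 8.6 kcal/mol with the median added gives 8.4 kcal/mol, 0.4 kcal/mol from the 8.0 kcal/mol at ωB97M-V/def2-TZVP: outside that allowance; without the median added the miss is 0.6 kcal/mol; this step is one of the 104 steps counted.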